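Start with what you can read off the drawings, before any number. Here is the 3-furyl member: `Br/[CH:7]=[CH:4]/[CH:1]=[CH2:2].c1cc(C[CH:3]=[O:9])co1>>Br[C@H:7]1[CH:4]=[CH:1][CH2:2][O:9][C@@H:3]1Cc1ccoc1`. And here is the dimethylcarbamoyl member: `Br/[CH:7]=[CH:4]/[CH:1]=[CH2:2].CN(C)C(=O)C[CH:3]=[O:9]>>CN(C)C(=O)C[C@H:3]1[C@H:7](Br)[CH:4]=[CH:1][CH2:2][O:9]1`. What do the two share? The diene `[CH2:2]=[CH:1]/[CH:4]=[CH:7]/Br` is the same in both, a chain of four carbons with two double bonds, bromine on C7 at one end and a methylene end, C2, at the other. The other molecule brings a carbonyl group, C3 double-bonded to O9, with a methylene group on C3.

Which bonds must change? Two bonds form, C7-C3 and C2-O9, and they close a ring of six atoms. C3-O9 drops to a single bond. C7-C4 and C1-C2 drop to single bonds, and C4-C1 rises to a double bond.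

Now, where is the one change? It stands on that methylene group: a 3-furyl ring in `[O:9]=[CH:3]Cc1ccoc1`, a dimethylcarbamoyl group in `CN(C)C(=O)C[CH:3]=[O:9]`. You will notice that it sits one carbon away from C3, on no atom that gains a bond but on a neighbour of one. Bromine on C7 is common to both members. Two questions are open for you. Does a change at this distance reach the barrier? And does it reach the new bonds at the transition state?

Take the energies next. Unless the sentence names something else, read every energy as electronic energy at ωB97M-V/def2-TZVP on geometries from B3LYP-D3(BJ)/def2-SVP in the gas phase and every barrier as measured from the separated molecules. What happens to the barrier? From the dimethylcarbamoyl member to the 3-furyl member the barrier in electronic energy above the separated molecules at ωB97M-V/def2-TZVP//B3LYP-D3(BJ)/def2-SVP in the gas phase goes up by 1.1 kcal/mol, from 22.2 kcal/mol to 23.3 kcal/mol.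

Now look at each transition state. Where does it stand on the path? The transition state is central in both members.

The changed group hangs on the carbon next to C3. The next bond to ask about is C7-C3, then C2-O9, and then the charges on the four atoms of those two bonds. The charges are IAO charges and the bond orders are of Wiberg's kind, in the IAO basis, at B3LYP-D3(BJ)/def2-SVP. How far has each bond come, and what charge does each atom carry? The two members are about the same in the share of its change in bond order that C7-C3 has made, the share of its change in bond order that C2-O9 has made, the charge on C7, the charge on C2, the charge on C3 and the charge on O9, all at the transition state.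

Where does the step end? The reaction energy in electronic energy between the separate, relaxed molecules of the two sides at ωB97M-V/def2-TZVP//B3LYP-D3(BJ)/def2-SVP in the gas phase for the dimethylcarbamoyl member, -28.9 kcal/mol, is higher than that for the 3-furyl member, -31.5 kcal/mol.

And the same two barriers on the geometry's own level? The barrier in electronic energy above the separated molecules at B3LYP-D3(BJ)/def2-SVP in the gas phase for the 3-furyl member, 17.3 kcal/mol, is higher than that for the dimethylcarbamoyl member, 15.6 kcal/mol.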